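`COC(OC)[n:7]1[n:2][n:3][c:6](-c2ccccc2)[n:5]1`

Two groups sit on the ring of the reactant: a dimethoxymethyl group on N7 and a phenyl group on C6. The carbon of the dimethoxymethyl group that is joined to N7 also bears one hydrogen and two methoxy groups. The reaction as drawn is `COC(OC)[n:7]1[n:2][n:3][c:6](-c2ccccc2)[n:5]1>>COC(OC)[N-:7][N+:5]#[C:6]c1ccccc1.[N:2]#[N:3]`. As drawn, from left to right, this step is a loss of dinitrogen from a 2,5-disubstituted tetrazole to a nitrile imine.

How are the ring atoms linked? The ring has five members, four nitrogens and one carbon, in the order N7, N2, N3, C6, N5 and back to N7. Next to N7 stand N2 and N5; next to C6 stand N3 and N5. N5 is therefore the ring atom bonded to both substituted atoms, and N2, N3 and N5 carry no group.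

Which bonds break? Two ring bonds do: C6-N3 and N7-N2. They are the two links that tie the pair N2 and N3 to the rest of the ring. With both gone, N2 and N3 stand apart as a molecule of dinitrogen, and C6, N5 and N7 make up an open chain. No new bond joins atoms that are unbonded in the reactant.

Which bonds remain and change in order? N2-N3, a ring bond in the reactant, is the triple bond of dinitrogen in the products. C6-N5, also a ring bond in the reactant, is a triple bond in the nitrile imine.

What do the chain atoms bear in the nitrile imine? C6 holds the phenyl group, N5 bears a formal positive charge, and N7, with the dimethoxymethyl group still on it, bears a formal negative charge. The reactant as drawn has no formal charge, and dinitrogen has none.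

What happens inside the two groups? None of their bonds changes, and each stays on the atom that carries it in the reactant.

Counted from the reactant at its lowest located minimum; in this class one molecule passes through the saddle point; all at B3LYP-D3(BJ)/def2-SVP, geometries and harmonic frequencies too, as an ideal gas at 298.15 K and 1 atm. A Gibbs free energy of activation adds to the electronic barrier the changes in zero-point energy, thermal enthalpy and, times minus the temperature, entropy. This reaction's barrier: 40.2 kcal/mol in electronic energy, 35.7 kcal/mol in free energy; the correction is -4.5 kcal/mol. By itself the entropy term is -1.5 kcal/mol: on one molecule's way to the saddle point, translation and nearly all rotation stay as they were. In the 197 reactions counted for this class the median correction is -4.7 kcal/mol, four in five from -5.0 kcal/mol to -4.1 kcal/mol; here it lies inside that range. A margin of 0.6 kcal/mol around the electronic barrier less 4.7 kcal/mol took in at least four in five of these reactions: keep it for a further reaction. For this reaction the median correction gives 35.5 kcal/mol, the computed barrier 35.7 kcal/mol: a gap of 0.2 kcal/mol, inside the margin.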